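`O[CH3:1].[H]/N=[CH:6]/[N:8](N)N>>[H]/N=[CH:6]/[CH2:1]O.N[NH:8]N` Methanol meets an amidine-type partner in which an imine carbon bears a nitrogen carrying two amino groups; the products are an imine with a hydroxymethyl group and a chain of three nitrogens. C1-C6 and H1-N8 form, C1-H1 and N8-C6 break, and the reacting atoms make a ring of four at the transition state. Is the carbon of methanol most negative at the transition state, of the three places on the path?

In the calculation, where the path begins and where it ends, the molecules lie side by side in one complex.

The IAO charges on the named atoms, at B3LYP-D3(BJ)/def2-SVP, in e, each at the reactant end of the path, at the transition state and at the product end: C1 -0.16, -0.33, -0.04; H1 0.10, 0.28, 0.25; N8 0.02, 0.04, -0.24; C6 0.12, 0.09, 0.07.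

C1 is the carbon of methanol, bonded to the hydroxyl oxygen; of the three places it is at the transition state that C1 is most negative: by 0.17 e against the reactant end of the path, by 0.29 e against the product end. H1 is the hydrogen that this carbon gives up to the central nitrogen of the other partner, and on the way to the transition state H1 has become more positive by 0.18 e: the largest such shift among the named atoms. Summed without regard to sign, the charge on the named atoms is larger at the transition state than at either end of the path.

The Wiberg bond orders (IAO basis, at B3LYP-D3(BJ)/def2-SVP) of the bonds that change, again at the reactant end of the path, the transition state and the product end: C1-C6 0.00, 0.33, 1.00; H1-N8 0.00, 0.56, 0.91; C1-H1 0.95, 0.24, 0.00; N8-C6 1.23, 0.85, 0.02.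

C1-H1 is the carbon-hydrogen bond of the methyl group and N8-C6 joins the imine carbon to its substituted nitrogen; among the bonds that form or break the one furthest along at the transition state is C1-H1, which breaks, at 75% of its change in bond order; the one least far along is N8-C6, which breaks, at 31%. Reactant end of the path, transition state, product end: in that order, the sum of the Wiberg orders of the changing bonds that end at one atom: C1 (C1-C6 and C1-H1): 0.95, 0.57, 1.00, the transition state's the lowest of the three; H1 (H1-N8 and C1-H1): 0.95, 0.80, 0.91, the transition state's the lowest of the three. Lowest at the transition state, by 0.10 or more against both ends, in 95, neither lowest nor highest by that much in 5, highest in 0: that is how the sum of the orders of an atom's changing bonds stands in every 100 named atoms, in the steps computed for this set as this one was, that have two or more such bonds and are more negative at the transition state than at either end of the path; C1 is among the 95 with the lowest sum at the transition state.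

For the exchange across the ring of C1, H1, N8 and C6 the computed result is a 74.2 kcal/mol barrier in electronic energy above the separated molecules at ωB97M-V/def2-TZVP//B3LYP-D3(BJ)/def2-SVP in the gas phase.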